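`O=[S:6]1(=O)[CH2:5][CH:1]=[C:8](Oc2ccccc2)[CH2:2]1`

Two bonds have to break in this step: C5-S6 and C2-S6, the two links that tie the sulfur atom S6 into the ring of `O=[S:6]1(=O)[CH2:5][CH:1]=[C:8](Oc2ccccc2)[CH2:2]1`. That ring has five members, S6, C5, C1, C8 and C2, with the phenoxy group on C8 and the one drawn ring double bond between C1 and C8. Nothing forms between atoms that were unbonded; the remaining change lies in the carbon chain. C5-C1 rises to a double bond, C8-C2 rises to a double bond, and C1-C8 drops to a single bond. S6 leaves with its two oxygen atoms as sulfur dioxide, `O=S=O`, and the carbon skeleton remains as the open-chain diene `[CH2:5]=[CH:1][C:8](=[CH2:2])Oc1ccccc1`, with the phenoxy group still on C8.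

The saddle point of this step and the minima on both sides were optimised at B3LYP-D3(BJ)/def2-SVP in the gas phase. Every other level discussed here is a single point on those same geometries. The case concerns this one saddle point, and nothing here ranks the levels. What does going from the geometry's own level to each other level do to the barrier? How high is the barrier at each level? And what reaction energy goes with each?

One convention applies: what follows is electronic energy at B3LYP-D3(BJ)/def2-SVP in the gas phase wherever nothing else is named, with each barrier counted from the reactant at its lowest located minimum.

Take the single points in the order of their names, one functional after another and, within a functional name, one basis set after another. For the opening case, in electronic energy in the gas phase, the change from B3LYP-D3(BJ)/def2-SVP to B3LYP/6-31G(d)//B3LYP-D3(BJ)/def2-SVP raises the barrier, counted from the reactant at its lowest located minimum, by 4.3 kcal/mol. Next comes a new functional name on the geometry's own basis set: in electronic energy in the gas phase, the change from B3LYP-D3(BJ)/def2-SVP to PBE0-D3(BJ)/def2-SVP//B3LYP-D3(BJ)/def2-SVP raises the barrier, counted from the reactant at its lowest located minimum, by 7.4 kcal/mol. With that name kept and the basis set changed, in electronic energy in the gas phase, the change from B3LYP-D3(BJ)/def2-SVP to PBE0-D3(BJ)/def2-TZVP//B3LYP-D3(BJ)/def2-SVP raises the barrier, counted from the reactant at its lowest located minimum, by 13.9 kcal/mol. The remaining case carries a third functional name, again on the geometry's own basis set, and in electronic energy in the gas phase, the change from B3LYP-D3(BJ)/def2-SVP to ωB97X-D/def2-SVP//B3LYP-D3(BJ)/def2-SVP raises the barrier, counted from the reactant at its lowest located minimum, by 9.2 kcal/mol.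

The barriers themselves stand in the same order. The reference for all four shifts is a 16.3 kcal/mol barrier in electronic energy above the reactant at its lowest located minimum at B3LYP-D3(BJ)/def2-SVP in the gas phase. Breaking C5-S6 and C2-S6 at the opening single point costs a 20.6 kcal/mol barrier in electronic energy above the reactant at its lowest located minimum at B3LYP/6-31G(d)//B3LYP-D3(BJ)/def2-SVP in the gas phase. The next entry is a 23.7 kcal/mol barrier in electronic energy above the reactant at its lowest located minimum at PBE0-D3(BJ)/def2-SVP//B3LYP-D3(BJ)/def2-SVP in the gas phase. Its companion with the other basis set is a 30.2 kcal/mol barrier in electronic energy above the reactant at its lowest located minimum at PBE0-D3(BJ)/def2-TZVP//B3LYP-D3(BJ)/def2-SVP in the gas phase. The series closes with a 25.6 kcal/mol barrier in electronic energy above the reactant at its lowest located minimum at ωB97X-D/def2-SVP//B3LYP-D3(BJ)/def2-SVP in the gas phase.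

Now the two ends of the step: the ring on one side, sulfur dioxide and the diene on the other. The calculation finds a reaction energy in electronic energy between the separate, relaxed molecules of the two sides at B3LYP-D3(BJ)/def2-SVP in the gas phase that comes to 5.9 kcal/mol. Taken in the same order, the single points begin with a reaction energy in electronic energy between the separate, relaxed molecules of the two sides at B3LYP/6-31G(d)//B3LYP-D3(BJ)/def2-SVP in the gas phase that comes to 4.3 kcal/mol. The next entry for the two sides is a reaction energy in electronic energy between the separate, relaxed molecules of the two sides at PBE0-D3(BJ)/def2-SVP//B3LYP-D3(BJ)/def2-SVP in the gas phase that comes to 17.6 kcal/mol. Changing the basis set under that name brings a reaction energy in electronic energy between the separate, relaxed molecules of the two sides at PBE0-D3(BJ)/def2-TZVP//B3LYP-D3(BJ)/def2-SVP in the gas phase that comes to 24.4 kcal/mol. The series for the two sides closes with a reaction energy in electronic energy between the separate, relaxed molecules of the two sides at ωB97X-D/def2-SVP//B3LYP-D3(BJ)/def2-SVP in the gas phase that comes to 10.6 kcal/mol. Outside that comparison, ωB97M-V/def2-TZVP, which benchmarks usually find more accurate, gives this step a barrier of 32.1 kcal/mol and a reaction energy of +16.4 kcal/mol on the same geometries.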